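`C[N+:10](=[CH2:4])[C-:2](c1ccco1)[CH:3]=[C:5](C)[CH3:6]`

One position changes in this series: the group on C2, and the four tried there are 2-furyl, isopropyl, 3-pyridyl and ethyl. As someone who makes molecules, I begin with the drawing, and the 2-furyl case will do: `C[N+:10](=[CH2:4])[C-:2](c1ccco1)[CH:3]=[C:5](C)[CH3:6]>>C[N:10]([CH3:4])/[C:2](c1ccco1)=[CH:3]\[C:5](C)=[CH2:6]`.

Everything but the group on C2 is common to all four. One hydrogen, H6, sits on the methyl carbon C6 and has to move over to the methylene carbon C4 on N10. Two bonds are at stake as drawn: H6-C4 forms and H6-C6 breaks. The chain between them is rewritten around that shift: C6-C5 rises to a double bond, C3-C2 rises to a double bond, C5-C3 drops to a single bond and N10-C4 drops to a single bond. The reactant as drawn carries a plus on N10 and a minus on C2, and the product has no formal charge. What comes out is a diene with an amine nitrogen on C2, and that nitrogen now bears two methyl groups.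

The varied group stands on the carbon with the drawn minus charge. C2 is bonded to N10 and to C3, and it belongs to neither of the two bonds at stake. From C2 to C4 there is N10 between them, and from C2 to C6 there are C3 and C5 between them.

By the drawing, the four fall into two pairs. In `[CH2:4]=[N+:10](C)[C-:2]([CH:3]=[C:5](C)[CH3:6])c1ccco1` and `[CH2:4]=[N+:10](C)[C-:2]([CH:3]=[C:5](C)[CH3:6])c1cccnc1` the group on C2 is a ring. The 2-furyl ring is five-membered with one oxygen, joined at the carbon beside that oxygen. The 3-pyridyl ring is six-membered with one nitrogen, joined at a carbon with one further carbon between it and that nitrogen. In `[CH2:4]=[N+:10](C)[C-:2]([CH:3]=[C:5](C)[CH3:6])C(C)C` and `[CH2:4]=[N+:10](C)[C-:2]([CH:3]=[C:5](C)[CH3:6])CC` the group on C2 is an open alkyl chain, branched in isopropyl and unbranched in ethyl.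

That leaves plain questions for anyone choosing among these four. How high is the barrier to moving H6 in each member, and do the two pairs part company? What else changes from member to member along with it?

Unless something else is named, an energy here is an electronic energy at ωB97M-V/def2-TZVP on geometries from B3LYP-D3(BJ)/def2-SVP in the gas phase and a barrier is counted from the reactant at its lowest located minimum.

Take the 2-furyl and isopropyl members, one from each pair: the barrier in electronic energy above the reactant at its lowest located minimum at ωB97M-V/def2-TZVP//B3LYP-D3(BJ)/def2-SVP in the gas phase for the 2-furyl member, 9.9 kcal/mol, and that for the isopropyl member, 8.9 kcal/mol, are about the same. The other two are also one from each pair, and in the calculation the barrier in electronic energy above the reactant at its lowest located minimum at ωB97M-V/def2-TZVP//B3LYP-D3(BJ)/def2-SVP in the gas phase for the 3-pyridyl member, 9.7 kcal/mol, is higher than that for the ethyl member, 8.2 kcal/mol. For the four as a group, the calculation finds a range of 1.7 kcal/mol between the lowest and the highest value of the barrier in electronic energy above the reactant at its lowest located minimum at ωB97M-V/def2-TZVP//B3LYP-D3(BJ)/def2-SVP in the gas phase in the series. Beside it stands a range of 1.7 kcal/mol between the lowest and the highest value of the barrier in electronic energy above the reactant at its lowest located minimum at B3LYP-D3(BJ)/def2-SVP in the gas phase in the series.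

Now the other end of the reaction. What does the reaction energy do from member to member? In rising order of the reaction energy in electronic energy between the reactant and the product, each at its lowest located minimum at ωB97M-V/def2-TZVP//B3LYP-D3(BJ)/def2-SVP in the gas phase: the ethyl member, -25.0 kcal/mol, and the isopropyl member, -24.9 kcal/mol, about the same; the 3-pyridyl member, -23.2 kcal/mol; the 2-furyl member, -21.6 kcal/mol.

The next stop is the transition state itself. The bond orders are of Wiberg's kind, in the IAO basis, at B3LYP-D3(BJ)/def2-SVP. Where on the path does it lie? The transition state is early in all four members. For the ring-bearing pair, the two forming and breaking bonds have made 39% of their change in bond order on average at the transition state of the 2-furyl member, and the two forming and breaking bonds have made 37% of their change in bond order on average at the transition state of the 3-pyridyl member. For the alkyl pair, the two forming and breaking bonds have made 34% of their change in bond order on average at the transition state of the isopropyl member, and the two forming and breaking bonds have made 34% of their change in bond order on average at the transition state of the ethyl member.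

Is the hydrogen handed over evenly, or does one end of the transfer run ahead of the other? Take the 2-furyl member: H6-C4 stands at 38% of its change in bond order at the transition state of the 2-furyl member, and H6-C6 stands at 40% of its change in bond order. H6-C6 and H6-C4 are about equally far along at the transition state of the 2-furyl member, and the calculation has a synchronicity of 0.98 at the transition state of the 2-furyl member. Turning to the ethyl member, H6-C4 stands at 33% of its change in bond order at the transition state of the ethyl member, and H6-C6 stands at 35% of its change in bond order. At the transition state of the ethyl member, H6-C6 and H6-C4 are about equally far along, with a synchronicity of 0.98 at the transition state of the ethyl member.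

Then there is the new bond itself, the one quantity here that a chemist can picture with a ruler. How long is H6-C4 at the transition state in each pair? For the two ring-bearing members, the optimised structures have H6-C4 at 1.49 Å at the transition state of the 2-furyl member and H6-C4 at 1.50 Å at the transition state of the 3-pyridyl member. For the two alkyl members, they have H6-C4 at 1.53 Å at the transition state of the isopropyl member and H6-C4 at 1.53 Å at the transition state of the ethyl member.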